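`C1COC([CH2:3][OH:5])O1.C[CH:1]=[O:2]`

Four bonds to hydrogen are at stake, H3-C3, O5-H5, H3-C1 and H5-O2, in the reaction as drawn: `C1COC([CH2:3][OH:5])O1.C[CH:1]=[O:2]>>C1COC([CH:3]=[O:5])O1.C[CH2:1][OH:2]`. H3-C3 and O5-H5 break. H3-C1 and H5-O2 form. H3 passes from C3 to C1, and H5 passes from O5 to O2. Reading the drawing further, C3-O5 rises to a double bond and C1-O2 drops to a single bond. The five-membered ring with its two oxygens stays untouched.

The step drawn here, read from left to right, is an uncatalysed transfer of two hydrogens from an alcohol to a carbonyl group.

What has to be known here? How high is the saddle point between the two sides, and what exactly does a figure for that height count? Does the figure stay put across kinds of energy, across methods and across surrounding media?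

A sceptic asks for the convention ahead of any figure: the setting, unless another is named: electronic energy, ωB97M-V/def2-TZVP//B3LYP-D3(BJ)/def2-SVP, the gas phase, with a barrier measured from the separated molecules. On that footing the calculation finds a barrier of 32.0 kcal/mol above the separated molecules, in electronic energy at ωB97M-V/def2-TZVP//B3LYP-D3(BJ)/def2-SVP in the gas phase.

What happens when terms are added to the bare electronic energy, one kind at a time? The next kind brings a barrier of 29.3 kcal/mol above the separated molecules, in electronic energy with zero-point energy at ωB97M-V/def2-TZVP//B3LYP-D3(BJ)/def2-SVP in the gas phase.

The enthalpy of activation is the difference in enthalpy between the saddle point and the separated molecules. For this saddle point, the computed value is a barrier of 28.5 kcal/mol above the separated molecules, in enthalpy at ωB97M-V/def2-TZVP//B3LYP-D3(BJ)/def2-SVP in the gas phase.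

Then comes the free energy, and here the reader must ask which free energy is meant. Its plainest form gives a barrier of 41.0 kcal/mol above the separated molecules, in free energy (harmonic, 1 atm) at ωB97M-V/def2-TZVP//B3LYP-D3(BJ)/def2-SVP in the gas phase. What of the treatment of the low modes? That choice brings a barrier of 41.8 kcal/mol above the separated molecules, in free energy (low modes after Grimme, 1 atm) at ωB97M-V/def2-TZVP//B3LYP-D3(BJ)/def2-SVP in the gas phase. And the standard state? Its change brings a barrier of 39.1 kcal/mol above the separated molecules, in free energy (harmonic, 1 M) at ωB97M-V/def2-TZVP//B3LYP-D3(BJ)/def2-SVP in the gas phase. The companion figure is a barrier of 39.9 kcal/mol above the separated molecules, in free energy (low modes after Grimme, 1 M) at ωB97M-V/def2-TZVP//B3LYP-D3(BJ)/def2-SVP in the gas phase.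

Now keep the structures and change the method: what becomes of the bare barrier? Side by side, on the geometries optimised at B3LYP-D3(BJ)/def2-SVP, the saddle point's and those of the minima on both sides, the barrier in electronic energy above the separated molecules in the gas phase comes to 23.8 kcal/mol at B3LYP-D3(BJ)/def2-SVP, 27.9 kcal/mol at B3LYP-D3(BJ)/def2-TZVP, 31.4 kcal/mol at ωB97X-D/6-311+G(d,p) and 32.0 kcal/mol at ωB97M-V/def2-TZVP. How large is each step away from the method that made the geometry? Taking the basis set alone, from B3LYP-D3(BJ)/def2-SVP to B3LYP-D3(BJ)/def2-TZVP//B3LYP-D3(BJ)/def2-SVP the barrier, counted from the separated molecules, rises by 4.1 kcal/mol; both barriers are in electronic energy in the gas phase. Taking the other functional, from B3LYP-D3(BJ)/def2-SVP to ωB97X-D/6-311+G(d,p)//B3LYP-D3(BJ)/def2-SVP the barrier, counted from the separated molecules, rises by 7.6 kcal/mol; both barriers are in electronic energy in the gas phase.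

Last, the surroundings: what does a continuum around the molecules do to the climb? Four treatments answer. At B3LYP-D3(BJ)/def2-SVP, in electronic energy, a conductor-like polarizable continuum model of acetonitrile in place of the gas phase raises the barrier, counted from the separated molecules, by 1.5 kcal/mol. In the second, at B3LYP-D3(BJ)/def2-SVP, in electronic energy, the SMD (solvation model based on density) continuum model of acetonitrile in place of the gas phase moves the barrier, counted from the separated molecules, by 0.6 kcal/mol: the two values count as about the same. In the third, at B3LYP-D3(BJ)/def2-SVP, in electronic energy, a conductor-like polarizable continuum model of toluene in place of the gas phase moves the barrier, counted from the separated molecules, by 0.9 kcal/mol: the two values count as about the same. In the fourth, at B3LYP-D3(BJ)/def2-SVP, in electronic energy, the SMD (solvation model based on density) continuum model of toluene in place of the gas phase moves the barrier, counted from the separated molecules, by 0.4 kcal/mol: the two values count as about the same.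

Where does the step lead? The path closes with a 5.8 kcal/mol reaction energy between the minima at the two ends of the path, in electronic energy at ωB97M-V/def2-TZVP//B3LYP-D3(BJ)/def2-SVP in the gas phase. The path also shows a 5.5 kcal/mol reaction energy between the minima at the two ends of the path, in electronic energy at B3LYP-D3(BJ)/def2-SVP in the gas phase.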